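In `CC(C)[C@@:7](C)([CH3:9])[O:3][CH:2]=[O:8]>>CC(C)[C:7](C)=[CH2:9].[O:3]=[CH:2][OH:8]`, the bond H9-O8 has to be made, and the bonds H9-C9 and C7-O3 have to be broken.

As drawn, from left to right, this step is an ester pyrolysis (syn elimination of an acid from a carboxylic or carbonic ester).

What is the molecule on the left? It is a formate ester, `CC(C)[C:7](C)([CH3:9])[O:3][CH:2]=[O:8]`. C2 is the formyl carbon: it bears one hydrogen, a double bond to O8 and a single bond to O3. O3 links C2 to C7.

What sits at C7? This carbon bears four groups: O3, an unlabelled methyl group, an isopropyl group and C9. C9 is a methyl carbon too, and H9 is one of its three hydrogens. C7 itself bears no hydrogen.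

Where does H9 go? It leaves C9 and arrives at O8, the doubly bonded oxygen of the ester group, and the ester oxygen O3 stays on C2. The chain between the two ends runs from C9 through C7, O3 and C2 to O8. With H9, these atoms make up the reacting set, and at the saddle point they form a ring of six atoms.

What else has to change? Two bonds break and one forms, and three more change their order. C9-C7 rises to a double bond, O3-C2 rises to a double bond, and C2-O8 drops to a single bond.

What is new on the right? There are two molecules. One is the alkene `[CH2:9]=[C:7](C)C(C)C`, in which C7 keeps its methyl and isopropyl groups and C9 is a methylene end. The other is formic acid, `[O:3]=[CH:2][OH:8]`, in which O3 is the carbonyl oxygen and O8 bears the former H9.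

Gas phase, electronic energies, barriers from the reactant at its lowest located minimum; the geometries come from B3LYP-D3(BJ)/def2-SVP.

-1.7 kcal/mol: by so much this step's barrier moves from B3LYP-D3(BJ)/def2-SVP, 38.7 kcal/mol, to B3LYP-D3(BJ)/def2-TZVP, 37.0 kcal/mol.

Its class, 151 steps computed alike, has a median of -1.1 kcal/mol for that change, with eight of ten from -1.7 kcal/mol to 0.0 kcal/mol: this step lies at the lower edge of that span.

For a next step of this class computed alike: add the class's median to the barrier at B3LYP-D3(BJ)/def2-SVP and allow for 1.1 kcal/mol: in eight of ten or more of these steps the sum lay that near the barrier at B3LYP-D3(BJ)/def2-TZVP.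

On this step itself 38.7 kcal/mol with the median added gives 37.6 kcal/mol, 0.6 kcal/mol from the 37.0 kcal/mol at B3LYP-D3(BJ)/def2-TZVP: within that allowance; with nothing added the two barriers lie 1.7 kcal/mol apart; this step is itself among the 151 steps counted.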